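Two bonds have to be broken in `C[Si](C)(C)O[C:2]1=[C:7](C)[CH2:1][S:8](=O)(=O)[CH2:9]1>>C[Si](C)(C)O[C:2]([C:7](C)=[CH2:1])=[CH2:9].O=[S:8]=O`: C9-S8 and C1-S8. As drawn, from left to right, this step is a cheletropic loss of sulfur dioxide from a 3-sulfolene to a diene. The reactant `C[C:7]1=[C:2](O[Si](C)(C)C)[CH2:9][S:8](=O)(=O)[CH2:1]1` is a five-membered ring built from C2, C7, C1, S8 and C9. Its sulfur, S8, is a sulfone centre carrying two oxo oxygens, and its one carbon-carbon double bond is C2-C7. The atoms C1 and C9 are methylene carbons, each held in the ring by its bond to S8. C2 carries a trimethylsilyloxy group and C7 a methyl group; C1 and C9 carry hydrogens alone. The product side holds two separate molecules. One is `[CH2:1]=[C:7](C)[C:2](=[CH2:9])O[Si](C)(C)C`, an open-chain diene of four carbons joined in the sequence C9, C2, C7, C1, and through its oxygen on C2 also a silyl enol ether. The other is `O=[S:8]=O`, sulfur dioxide, in which S8 has no bond to carbon. In the diene, C9-C2 rises to a double bond and C7-C1 rises to a double bond, while C2-C7 drops to a single bond. No new connection between atoms appears on the product side: every carbon-carbon bond of the diene is present in the reactant, with a different order on three of them. The trimethylsilyloxy group and the methyl group stand on the inner carbons of the diene, and C1 and C9 are its methylene ends. A reaction energy here is the product side's energy less the reactant side's, taken between the separate, relaxed molecules of the two sides; throughout this class one molecule becomes two; everything here is at B3LYP-D3(BJ)/def2-SVP in the gas phase, the geometries and harmonic frequencies too; 298.15 K, every species an ideal gas at 1 atm. The correction of this step is -16.5 kcal/mol: its reaction energy is 9.9 kcal/mol in electronic energy and -6.6 kcal/mol in free energy. The entropy term alone comes to -14.0 kcal/mol: two molecules move and turn freely where one did, and what was vibration is now free motion; beside the entropy term stands -2.5 kcal/mol of zero-point energy and thermal enthalpy. Taking every class together, over 8,144 computed steps in which one molecule becomes two, none larger than 24 non-hydrogen atoms, the corrections have their median at -15.1 kcal/mol; -17.1 kcal/mol to -13.3 kcal/mol holds four in five; so a step of no known class is estimated by its electronic reaction energy less 15.1 kcal/mol, with 2.0 kcal/mol as the margin. That margin comes from the steps counted, most of which lose a small molecule, and does not hold for every class: many steps that split a molecule take off about 18 kcal/mol. In this class by itself 493 steps are counted: a median correction of -16.5 kcal/mol, with four in five from -17.4 kcal/mol to -15.9 kcal/mol; this step's own correction lies inside that range. On a further step of the class the estimate of the reaction energy in free energy is its electronic reaction energy less 16.5 kcal/mol, give or take 0.9 kcal/mol, as far as that range reaches from the median; the margins told here describe the correction's spread, not the reaction energy's accuracy. For this step the count of molecules alone leads to -5.2 kcal/mol, the calculation to -6.6 kcal/mol: a gap of 1.4 kcal/mol, inside the count's margin of 2.0 kcal/mol. The class's rule on this step: 9.9 kcal/mol less 16.5 kcal/mol gives -6.6 kcal/mol, which is the computed value to the tenth; here the class's rule comes nearer. B3LYP-D3(BJ)/def2-SVP puts this step's electronic reaction energy too low: on the same geometries ωB97M-V/def2-TZVP gives +18.0 kcal/mol.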